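Every member of this series joins the same two reacting ends, and one case shows them all: `C=C[N:2]=[N+:9]=[N-:4].Brc1ccc([C:8]#[CH:6])cc1>>C=C[n:2]1[n:9][n:4][c:8](-c2ccc(Br)cc2)[cH:6]1`. The azide `C=C[N:2]=[N+:9]=[N-:4]` carries a carbon-carbon double bond on N2, while N4 stands at the open end of the chain N2, N9, N4 and bears no group. The alkyne `[CH:6]#[C:8]c1ccc(Br)cc1` has a hydrogen on C6 and the varied group on C8. Two bonds form, N2-C6 and N4-C8, and none is drawn as breaking. The drawn product `C=C[n:2]1[cH:6][c:8](-c2ccc(Br)cc2)[n:4][n:9]1` holds a five-membered ring of N2, N9, N4, C8 and C6, with the double bond still attached to N2.

The azide is the same in all four members, and so is the hydrogen on C6. Only the group on C8 differs, and C8 is itself a reacting atom. The atom joined to C8 is carbon in all four members. Three members carry a ring there. In the 4-bromophenyl member a benzene ring is joined to C8, with bromine on the ring carbon opposite that link. The 2-fluorophenyl member `[CH:6]#[C:8]c1ccccc1F` also has a benzene ring, with fluorine on a ring carbon next to the link. In the oxazol-2-yl member `[CH:6]#[C:8]c1ncco1` the ring on C8 has five atoms, and the ring carbon joined to C8 stands between the ring oxygen and the ring nitrogen. The difluoromethyl member `[CH:6]#[C:8]C(F)F` stands apart as drawn: C8 bears an open-chain carbon holding two fluorines and one hydrogen.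

How high is the barrier for each of these groups, and which other quantity moves with it? For the energies that enter here, unless something else is named, barriers are counted from the separated molecules and given in electronic energy, in the gas phase, at ωB97M-V/def2-TZVP//B3LYP-D3(BJ)/def2-SVP. In rising order of the barrier in electronic energy above the separated molecules at ωB97M-V/def2-TZVP//B3LYP-D3(BJ)/def2-SVP in the gas phase: the difluoromethyl member, 18.5 kcal/mol; the oxazol-2-yl member, 20.0 kcal/mol; the 4-bromophenyl member, 21.4 kcal/mol, and the 2-fluorophenyl member, 21.5 kcal/mol, about the same. These members span a range of 3.0 kcal/mol between the lowest and the highest value of the barrier in electronic energy above the separated molecules at ωB97M-V/def2-TZVP//B3LYP-D3(BJ)/def2-SVP in the gas phase in the series.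

Consider the geometry next. At the transition state, how far is N2 from C6? In rising order of the length of N2-C6 at the transition state: the 2-fluorophenyl member, 2.12 Å; the oxazol-2-yl member, 2.16 Å, and the 4-bromophenyl member, 2.17 Å, and the difluoromethyl member, 2.19 Å, about the same.

How far has each forming bond come at that point? Bond orders are Wiberg bond orders in the IAO basis, at B3LYP-D3(BJ)/def2-SVP. The transition state is early in all four members. N2-C6 stands at 25% of its change in bond order at the transition state of the 2-fluorophenyl member, and N4-C8 stands at 21% of its change in bond order. In the calculation, N2-C6 and N4-C8 are about equally far along at the transition state of the 2-fluorophenyl member. N2-C6 stands at 22% of its change in bond order at the transition state of the difluoromethyl member, and N4-C8 stands at 21% of its change in bond order. For this group too, at the transition state of the difluoromethyl member, N2-C6 and N4-C8 are about equally far along. On average the two forming bonds stand at 21% of their change in bond order at the transition state of the oxazol-2-yl member, and on average the two forming bonds stand at 22% of their change in bond order at the transition state of the 4-bromophenyl member.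

How evenly do the two bonds change across the series? The two members with a benzene ring show a synchronicity of 0.97 at the transition state of the 4-bromophenyl member and a synchronicity of 0.91 at the transition state of the 2-fluorophenyl member. The remaining two show a synchronicity of 0.99 at the transition state of the difluoromethyl member and a synchronicity of 0.95 at the transition state of the oxazol-2-yl member.

Now the energy between the two sides of the reaction, the starting molecules and the product. The calculation arrives at a reaction energy of -73.1 kcal/mol in electronic energy between the separate, relaxed molecules of the two sides at ωB97M-V/def2-TZVP//B3LYP-D3(BJ)/def2-SVP in the gas phase for the 4-bromophenyl member. Beside it stands a reaction energy of -75.0 kcal/mol in electronic energy between the separate, relaxed molecules of the two sides at ωB97M-V/def2-TZVP//B3LYP-D3(BJ)/def2-SVP in the gas phase for the 2-fluorophenyl member. The open-chain group brings a reaction energy of -76.7 kcal/mol in electronic energy between the separate, relaxed molecules of the two sides at ωB97M-V/def2-TZVP//B3LYP-D3(BJ)/def2-SVP in the gas phase for the difluoromethyl member. The five-membered ring on C8 brings a reaction energy of -76.0 kcal/mol in electronic energy between the separate, relaxed molecules of the two sides at ωB97M-V/def2-TZVP//B3LYP-D3(BJ)/def2-SVP in the gas phase for the oxazol-2-yl member.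

Does the reaction energy go along with the barrier here?

Among the four members, in every pair that differs in both, the lower barrier in electronic energy above the separated molecules at ωB97M-V/def2-TZVP//B3LYP-D3(BJ)/def2-SVP in the gas phase goes with the lower reaction energy between the separate, relaxed molecules of the two sides; in two further pairs the barrier differs though the reaction energy does not.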